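Bonds to make and break, by label, in `[CH2:4]=[N+:1]=[N-:8].c1cncc([C:5]#[CH:7])c1>>c1cncc([C:5]2=[CH:7][N:8]=[N:1][CH2:4]2)c1`: C4-C5 and N8-C7 form, and no bond breaks outright.

The step drawn here, read from left to right, is a 1,3-dipolar cycloaddition of a diazo compound to an alkyne.

Left side, the diazo compound: diazomethane, a chain of three atoms, with C4 a methylene end carrying two hydrogens, N1 formally positive in the middle and N8 formally negative at the other end. Its C4-N1 double bond drops to a single bond. Left side, the alkyne: an ethynylpyridine, in which C5 and C7 share a triple bond, C7 carries one hydrogen and C5 carries the pyridine ring. One ring carbon stands between the pyridine carbon bonded to C5 and the pyridine nitrogen. On the right, C5-C7 is a double bond. The right side is one molecule with no formal charges, and its new five-membered ring runs C4, C5, C7, N8, N1 and back to C4. In that ring, N1 and N8 share a double bond and C4 is the methylene. As drawn, the carbon end of the diazo compound lands on C5, the alkyne carbon bearing the pyridine ring, and N8 lands on C7, the alkyne carbon bearing hydrogen.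

Electronic energies in the gas phase are used throughout; a reaction energy is the difference between the separate, relaxed molecules of the two sides; one set of geometries, optimised at B3LYP-D3(BJ)/def2-SVP, serves both levels. This step's reaction energy is -49.3 kcal/mol at B3LYP/def2-SVP and -54.8 kcal/mol at B3LYP-D3(BJ)/def2-SVP; the shift is -5.5 kcal/mol. Among the 479 steps counted for this class, the same change of level shifts the reaction energy by -7.3 kcal/mol in the median, by -9.5 kcal/mol to -5.5 kcal/mol in eight of ten; this step, one of those counted, lies at the upper end of that span. For a further step of this class, take 7.3 kcal/mol off its reaction energy at B3LYP/def2-SVP to estimate the one at B3LYP-D3(BJ)/def2-SVP, allowing 2.2 kcal/mol (how far that span reaches from its median); what the margin covers is the shift's spread among the counted steps, not the error of either level. Applied to this step, the rule turns -49.3 kcal/mol into -56.6 kcal/mol (less 7.3 kcal/mol); the value computed at B3LYP-D3(BJ)/def2-SVP is -54.8 kcal/mol, 1.8 kcal/mol away, inside the margin.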